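As drawn, each reacting atom in `COC(=O)[N-:1]/[N+:8](C)=[N:5]/C.C[C:6]#[C:4]Br>>COC(=O)[N:1]1[N:8](C)[N:5](C)[C:4](Br)=[C:6]1C` carries one group outside the reacting set: a methoxycarbonyl group on N1, a methyl group on N8, a methyl group on N5, a bromine atom on C4 and a methyl group on C6. The three nitrogen atoms belong to one molecule, `C/[N:5]=[N+:8](\C)[N-:1]C(=O)OC`, an open chain that runs N1, N8, N5. N1 stands at one end of this chain and bears the formal negative charge. N8 is the middle atom and bears the formal positive charge, and a double bond joins it to N5. N5, at the other end, bears no formal charge. The second molecule, `C[C:6]#[C:4]Br`, is a chain of three carbon atoms: the methyl carbon, then C6 and C4, which share a triple bond. Neither C6 nor C4 bears a hydrogen atom.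

Two bonds form in the reaction. N5-C4 forms between the methyl-bearing end of the nitrogen chain and the bromine-bearing carbon, and N1-C6 forms between the methoxycarbonyl-bearing end of the chain and the methyl-bearing carbon. In the same step, N5-N8 drops to a single bond and C4-C6 drops from a triple to a double bond.

The product, `COC(=O)[N:1]1[C:6](C)=[C:4](Br)[N:5](C)[N:8]1C`, contains a ring of five atoms, in the order N1, N8, N5, C4, C6, with three nitrogen atoms in a row and two carbon atoms joined by the ring's one double bond. Every group stays on the atom that carried it. The methoxycarbonyl group sits on N1, which is bonded to the ring carbon C6 and its methyl group. Methyl groups sit on the neighbouring atoms N8 and N5, and bromine sits on C4, the ring carbon bonded to N5. No atom of the ring bears a formal charge as drawn.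

This reaction's class has a card, which rests on 36 reactions of our own computing; each is, as drawn, a 1,3-dipolar cycloaddition of an azimine to an alkyne, and has a path that joins its two ends; all of them pair an azimine with an internal alkyne or ethyne. A barrier counts from the separated molecules; all energies are electronic, at ωB97M-V/def2-TZVP//B3LYP-D3(BJ)/def2-SVP in the gas phase. The card's barriers have a median of 13.7 kcal/mol; eight of ten lie between 8.0 kcal/mol and 21.5 kcal/mol. How far such an estimate carries, the members show: left out in turn and given the median of the others, they are missed by 3.5 kcal/mol on the mean; for 53% of them the estimate lies within two kcal/mol. Made without this reaction, the estimate is 13.5 kcal/mol. Computed for this reaction itself, the barrier is 13.8 kcal/mol. Among the card's barriers this one lies inside the span that holds eight of ten. The estimate came out 0.3 kcal/mol too low, a miss smaller than the card's mean error of 3.5 kcal/mol. At the saddle point, N5-C4 measures 2.08 Å to 2.20 Å in eight of ten of the card's reactions, 2.15 Å by the card's estimate and 2.17 Å in the calculation; N1-C6 measures 2.12 Å to 2.22 Å in eight of ten of the card's reactions, 2.19 Å by the card's estimate and 2.23 Å in the calculation. By how far its bonds have changed, this is an early transition state.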